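The question is what barrier two kinds of calculation give for the step below, where that step stands among the steps of its class, and what to allow for on a next step of that class. The step as drawn is `CCOC(=O)[N-:6]/[N+:5](C)=[N:1]/C.CC(=O)[C:3]#[CH:2]>>CCOC(=O)[N:6]1[N:5](C)[N:1](C)[C:3](C(C)=O)=[CH:2]1`. The step drawn here, read from left to right, is a 1,3-dipolar cycloaddition of an azimine to an alkyne.

The groups at the reacting atoms can be read straight off the structures. In `CCOC(=O)[N-:6]/[N+:5](C)=[N:1]/C` the chain of three nitrogens runs N6, N5, N1. N6 bears the formal negative charge and an ethoxycarbonyl group. N5, the middle atom, bears the formal positive charge and a methyl group; it is joined to N6 by a single bond and to N1 by a double bond. N1, at the other end of the chain, bears a methyl group of its own. In `[CH:2]#[C:3]C(C)=O` the triple bond lies between C3 and C2. C3 bears an acetyl group, and C2 is the terminal carbon, with a hydrogen atom on it. The two molecules join end to end: N1, the end with the methyl group, meets C3, the carbon with the acetyl group, and N6, the end with the ethoxycarbonyl group, meets C2, the carbon with the hydrogen. Two bonds form, N1-C3 and N6-C2. N1-N5 drops to a single bond, and C3-C2 drops to a double bond. In the product `CCOC(=O)[N:6]1[CH:2]=[C:3](C(C)=O)[N:1](C)[N:5]1C` the new bonds close a ring through N6, N5, N1, C3 and C2, and the formal charges are gone: each of the three nitrogens carries three single bonds.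

The geometries come from B3LYP-D3(BJ)/def2-SVP; the barriers, electronic energies in the gas phase, count from the complex of the two partners. At B3LYP-D3(BJ)/def2-SVP the saddle point lies 2.7 kcal/mol below the separated molecules and above the complex to which they first bind, 13.4 kcal/mol below them: the barriers here count from that complex. The depth of the complex is no sharp number here: in a double-zeta basis close partners borrow each other's basis functions, and that lowers both the complex and the transition state by a few kcal/mol against the separated molecules. The barrier of this step: 10.7 kcal/mol at B3LYP-D3(BJ)/def2-SVP; 12.7 kcal/mol at B3LYP-D3(BJ)/def2-TZVP; the move, +2.0 kcal/mol. The class's own record, 304 steps computed alike: a median move of +2.2 kcal/mol, eight of ten from +1.6 kcal/mol to +2.8 kcal/mol: this step lies inside that span. Add the class's median to a barrier at B3LYP-D3(BJ)/def2-SVP: in eight of ten or more of these steps the sum lay within 0.6 kcal/mol of the barrier at B3LYP-D3(BJ)/def2-TZVP; on a next step of the class allow for as much. This step's own sum, 12.9 kcal/mol, misses its barrier at B3LYP-D3(BJ)/def2-TZVP by 0.2 kcal/mol: within the allowance; taken as it is, the barrier at B3LYP-D3(BJ)/def2-SVP misses that at B3LYP-D3(BJ)/def2-TZVP by 2.0 kcal/mol; this step is itself among the 304 steps counted.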